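How far has each new bond come when this pair reaches its transition state? I write the step down: `C[N-:4][N+:1]#[C:6]c1cccc(F)c1.FC(F)(F)[C:8]#[N:5]>>C[n:4]1[n:1][c:6](-c2cccc(F)c2)[n:5][c:8]1C(F)(F)F`.

The step drawn here, read from left to right, is a 1,3-dipolar cycloaddition of a nitrile imine to a cyano group.

Partner A is `C[N-:4][N+:1]#[C:6]c1cccc(F)c1`, which bears N1, N4 and C6, and partner B is `[N:5]#[C:8]C(F)(F)F`, which bears N5 and C8.

Now I read the drawing. In partner A, N4 carries the methyl group and a formal negative charge. N1 carries a formal positive charge and a triple bond to C6. C6 also carries the fluorinated phenyl ring. In partner B, C8 carries the trifluoromethyl group and a triple bond to N5. Two bonds must form: C6-N5 and N4-C8. The product is a ring of five atoms. Both triple bonds of the drawing, C6-N1 and N5-C8, become ring bonds.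

That leaves me with open questions. Which partner gives electrons? How long are the new contacts at the saddle point? How much of each old triple bond remains there? Is there an intermediate? How high is the climb?

I start with the electrons. The gap from the HOMO of partner A to the LUMO of partner B at B3LYP-D3(BJ)/def2-SVP, 4.6 eV, is smaller than the gap from the HOMO of partner B to the LUMO of partner A at B3LYP-D3(BJ)/def2-SVP, 9.3 eV. I want charges next, so I fix the terms: the charges are IAO charges and the bond orders are of Wiberg's kind, in the IAO basis, at B3LYP-D3(BJ)/def2-SVP. Partner A has given up 0.18 e of charge at the transition state, and partner B has taken up 0.18 e of charge at the transition state. I check one atom of partner A. At N4 I compare N4 with a charge of -0.32 e at the reactant end of the path with N4 with a charge of -0.23 e at the transition state.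

Now the geometry. The optimised structure has lengths of 2.38 Å for C6-N5 and 2.15 Å for N4-C8. As a yardstick, I note C6-N5 measuring 1.37 Å at the product end of the path and N4-C8 measuring 1.36 Å.

Lengths alone leave my opening question open, so I turn to bond orders. The saddle point has a bond order of 0.17 for C6-N5 at the transition state and a bond order of 0.25 for N4-C8. C6-N5 has made 13% of its change in bond order. N4-C8 has made 18% of its change in bond order. The two forming bonds have made 15% of their change in bond order on average.

What remains of the old triple bonds? I find a bond order of 2.14 for C6-N1 and a bond order of 2.64 for N5-C8.

Where between reactant and product does this structure lie? The transition state is early.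

Is there an intermediate on the way? The path has a single stage.

Only now do I ask for energies. Here the level is ωB97M-V/def2-TZVP//B3LYP-D3(BJ)/def2-SVP in the gas phase, energies are told in enthalpy and a barrier is measured from the separated molecules, save where something else is named. The climb comes out as a 0.2 kcal/mol barrier at ωB97M-V/def2-TZVP//B3LYP-D3(BJ)/def2-SVP in the gas phase, in enthalpy, above the separated molecules. I want a second figure beside it, and I take a 4.7 kcal/mol barrier at ωB97M-V/def2-TZVP//B3LYP-D3(BJ)/def2-SVP in the gas phase, in enthalpy, above the complex of the two partners.

Where does the step end? The calculation arrives at a reaction energy of -94.0 kcal/mol at ωB97M-V/def2-TZVP//B3LYP-D3(BJ)/def2-SVP in the gas phase, in enthalpy, between the separate, relaxed molecules of the two sides.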